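In `N[C:4]1=[N:8][C:7](=O)[NH:6]C1>>N[C:4]1([N:8]=[C:7]=O)C[NH:6]1` the bond to be made is N6-C4 and the bond to be broken is N6-C7. What changes in this step is this: a carbon-nitrogen bond forms, a carbon-nitrogen bond breaks, a carbon-nitrogen single bond becomes a double bond and a carbon-nitrogen double bond becomes a single bond; the class of this step holds steps that start from one molecule, taken from a public data set and computed anew, that share one pattern of such changes with it. Membership goes by the changing bonds and by which of them share an atom, not by what else the molecule bears; the largest member has 10 non-hydrogen atoms. The reactant is one neutral molecule built on a five-membered ring, and the ring runs through C4, N8, C7, N6 and an unlabelled methylene carbon that closes back onto C4. C4 carries an amino group outside the ring and is double-bonded to N8. C7 carries a carbonyl oxygen and is single-bonded to N8 and to N6. N6 carries one hydrogen. The methylene carbon carries two hydrogens and no substituent. Both structures are drawn with no formal charge on any atom. In this step C4-N8 drops to a single bond and C7-N8 rises to a double bond. At the saddle point the reacting atoms C4, N8, C7 and N6 make a ring of four atoms. The product holds a new three-membered ring, an aziridine, made of C4, N6 and the methylene carbon. C4 now bears the amino group and an isocyanate group attached through N8, and C7 is the central carbon of that group, double-bonded to N8 and to oxygen. Barriers from the minimum at the reactant end of the path, in electronic energy, in the gas phase, on geometries optimised at B3LYP-D3(BJ)/def2-SVP. 69.0 kcal/mol at M06-2X/def2-TZVP, 68.3 kcal/mol at ωB97M-V/def2-TZVP: this step's barrier moves by -0.7 kcal/mol between the two. The 116 steps of its class computed alike show -1.6 kcal/mol in the median for that change, eight of ten between -2.4 kcal/mol and -0.6 kcal/mol: this step lies inside that span. Take the barrier at M06-2X/def2-TZVP of a next step computed alike and add the median of its class; the barrier at ωB97M-V/def2-TZVP should lie within 1.0 kcal/mol of that: it held in eight of ten or more of these steps. With nothing added this step's barrier at M06-2X/def2-TZVP lies 0.7 kcal/mol from the one at ωB97M-V/def2-TZVP; the class's median brings it to 67.4 kcal/mol, which is 0.9 kcal/mol off: within the allowance; here the barrier at M06-2X/def2-TZVP taken as it is lies nearer than the sum. This step belongs to the 116 steps counted.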